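The bonds to be made and broken are read off the reaction `C[Se@@:6](=[O:7])[C@H:1]1CCC[CH2:4]1>>C[Se:6][OH:7].C1C[CH:1]=[CH:4]C1`: H4-O7 forms, H4-C4 breaks, C1-Se6 breaks, Se6-O7 drops to a single bond, and C4-C1 rises to a double bond. As drawn, from left to right, this step is a selenoxide syn elimination. The reactant is a single neutral molecule, so every bond change takes place within it. Its selenium carries a methyl group, an oxygen and a five-membered carbon ring, and the drawing marks that selenium as a stereocentre. In the labels of `C[Se@@:6](=[O:7])[C@H:1]1CCC[CH2:4]1`, Se6 is the selenium, O7 its oxygen and C1 the ring carbon bonded to it. C1 bears one hydrogen besides Se6 and its two ring neighbours. One of those neighbours is C4, a methylene carbon that bears H4 and one further hydrogen. The rest of the ring consists of three unlabelled methylene carbons, and no substituent stands on any of them. The selenium group is the ring's one substituent. The atoms O7, Se6, C1, C4 and H4 form a chain in the reactant, and H4-O7 forms between its two ends. One product is `C[Se:6][OH:7]`, in which Se6 carries the methyl group and O7, and O7 carries the former H4. The other product is cyclopentene, `C1C[CH:1]=[CH:4]C1`, with C1 and C4 as the two carbons of its double bond. Each of these two carbons bears one hydrogen there. In the reactant C1 and C4 are both saturated carbons. The methyl group stays on selenium from reactant to product, and the ring keeps all five of its carbons. One molecule of reactant thus gives two neutral molecules of product: a selenium compound and a hydrocarbon. The carbon-carbon bonds of the ring other than C4-C1 are drawn the same on both sides, as is the bond from selenium to the methyl group. Energies are electronic, at B3LYP-D3(BJ)/def2-SVP in the gas phase, counted from the minimum at the reactant end of the path; how far a bond has come means the share made of its change in Wiberg bond order between the path's two ends. This step's barrier is 16.9 kcal/mol and its reaction energy -6.0 kcal/mol. At the saddle point H4-O7 measures 1.31 Å (bond order 0.39), H4-C4 measures 1.31 Å (bond order 0.50) and C1-Se6 measures 2.51 Å (bond order 0.43). On the mean the three forming and breaking bonds have come 47% of their way at the saddle point; the 35 steps of its class computed alike show a median of 46%, eight of ten between 44% and 48%: this step lies at the upper edge of that span, within a point of its end. Up to a reaction energy of -6.7 kcal/mol, their median, these steps make up the more downhill half, with saddle points at a median of 46%; the other half at 47%: within a point of each other: in this class the two halves do not part; this step is of the less downhill half. Three classes computed alike, in the order of their median reaction energies, each with that median and with the median of how far the bonds have come at its saddle points: a 1,3-dipolar cycloaddition of an azide to an alkyne, 153 steps: -66.5 kcal/mol, 22%; this step's class, 35 steps: -6.7 kcal/mol, 46%; a loss of carbon monoxide from a pyrrole-2,3-dione to an imidoylketene, 128 steps: +37.8 kcal/mol, 74%. In this step's class the bonds have come within 2 points of the class's median in eight of ten or more of the steps: so much to allow for on a next step of the class. B3LYP-D3(BJ)/def2-SVP puts this step's barrier too low: on the same geometries ωB97M-V/def2-TZVP gives 24.4 kcal/mol. At ωB97M-V/def2-TZVP the median reaction energy for the loss of carbon monoxide from a pyrrole-2,3-dione to an imidoylketene would be about +29 kcal/mol in place of +37.8 kcal/mol.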